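The cyano group is the one substituent on the ring in `N#C[C@H:7]1C[CH:1]=[CH:6][CH:5]=[CH:2]1>>N#C[C:7]1=[CH:2][CH:5]=[CH:6][CH2:1]C1`, and it stands on C7, a carbon that also carries H7. As drawn, from left to right, this step is a [1,5]-sigmatropic hydrogen shift.

The starting material is a cyanocyclohexadiene, a six-membered carbon ring. Going round it from C7, the ring atoms are C2, C5, C6, C1 and one unlabelled methylene carbon, which closes back onto C7. C2 and C5 share a double bond, C6 and C1 share the other, and the single bond C5-C6 links the two into one diene. C7 is a saturated stereocentre with four different neighbours: the nitrile carbon, H7, C2 and the methylene carbon. It is bonded directly to C2, one end of the diene. C1, the other end of the diene, bears one hydrogen and is bonded to the methylene carbon, so the methylene carbon is attached to both carbons that exchange H7. C2, C5 and C6 also carry one hydrogen each and no other group. The methylene carbon keeps both its hydrogens and its two ring bonds, and the cyano group keeps its place on C7.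

Two bond changes concern H7: the H7-C7 bond breaks and the H7-C1 bond forms. The other four are changes of order among the ring carbons. C7-C2 rises to a double bond and C5-C6 rises to a double bond, while C2-C5 drops to a single bond and C6-C1 drops to a single bond. No carbon-carbon link is cut, so the ring stays six-membered, with its atoms in the same sequence.

The product has a new diene, with C7-C2 and C5-C6 as its double bonds and the cyano group on its end carbon C7, which now bears no hydrogen and is no longer a stereocentre. C1 is a new methylene carbon, holding the former H7 and its original hydrogen.

B3LYP-D3(BJ)/def2-SVP for energies, geometries and harmonic frequencies alike, an ideal gas at 298.15 K and 1 atm; in this class one molecule passes through the saddle point, and barriers count from the reactant at its lowest located minimum. Added here are the changes in zero-point energy and thermal enthalpy and the entropy term, which is minus the temperature times the change in entropy. The barrier goes from 38.9 kcal/mol in electronic energy to 36.0 kcal/mol in free energy: by -2.9 kcal/mol. 610 reactions counted for the class: a median correction of -1.9 kcal/mol, four in five between -2.9 kcal/mol and -1.1 kcal/mol; here it lies at the lower end of that range. What to try on a further reaction of the class: take off 1.9 kcal/mol, allow a margin of 1.0 kcal/mol; at least four cases in five stayed inside that. What the median correction gives here, 37.0 kcal/mol, misses the computed 36.0 kcal/mol by 1.0 kcal/mol: inside the margin.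

How often such an estimate holds was counted on some computed cases of the class; for further cases it may hold less often.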